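The question is which bonds change in the reaction `CCc1ccc[c:9](-[c:6]2[n:7][o:4][c:1](=O)[o:8]2)c1>>CCc1ccc[c:9]([N:7]=[C:6]=[O:8])c1.O=[C:1]=[O:4]` and how high the barrier of this step stands.

The aryl ring is attached through C9 to C6, and its ethyl group stands meta to C9, on a ring carbon that takes part in none of the bond changes. C6 belongs to a five-membered ring made up of C6, N7, O4, C1 and O8. Within that ring, C6 is doubly bonded to N7 and singly bonded to O8, and N7 is singly bonded to O4. C1 lies between O4 and O8 and bears a carbonyl oxygen outside the ring. N7 and the two ring oxygens carry no substituent.

Now the other side of the arrow. In `CCc1ccc[c:9]([N:7]=[C:6]=[O:8])c1`, C9 is bound to N7, and N7, C6 and O8 make up the isocyanate group, a chain of two double bonds. The second product, `O=[C:1]=[O:4]`, consists of C1, its carbonyl oxygen and O4.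

Going through the two sides atom by atom gives the changes. C9-N7 forms and C9-C6 breaks: the aryl group passes from carbon to the neighbouring nitrogen. N7-O4 breaks and C1-O8 breaks, which opens the ring at two places and frees C1 with its two oxygens. C6-O8 rises to a double bond, and O4-C1 rises to a double bond. C6 and N7 stay bonded to each other on both sides. Three bonds break and one forms, all in the same step, across a single saddle point.

Each number in a solvent rests on single points at the gas-phase geometries, in electronic energy at B3LYP-D3(BJ)/def2-SVP, and is set against the gas phase; the barrier is counted from the minimum at the reactant end of the path; up to 0.5 kcal/mol counts as about the same.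

For this step the calculation finds a barrier of 42.2 kcal/mol in the gas phase.

With the conductor-like model, acetonitrile lowers the barrier by 1.1 kcal/mol; toluene lowers it by 0.6 kcal/mol.

C9 is the aryl carbon that is bound to C6 in `CCc1ccc[c:9](-[c:6]2[n:7][o:4][c:1](=O)[o:8]2)c1` and to N7 in `CCc1cccc(N=C=O)c1`.

With SMD, acetonitrile lowers the barrier by 1.2 kcal/mol; toluene lowers it by 0.5 kcal/mol: the second counts as about the same as in the gas phase.

The conductor-like model and SMD lie within 0.5 kcal/mol of each other in the barrier, for each solvent.

O8 ends up as the terminal oxygen of the isocyanate group, and O4 as an oxygen of the departing carbon dioxide.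

Charges are IAO charges.

The labelled atoms are C1, O4, C6, N7 and O8 of the five-membered ring and C9 of the aryl group; at them C9-N7 forms, C9-C6, N7-O4 and C1-O8 break, and C6-O8 and O4-C1 rise to double bonds.

At the transition state the labelled atoms bear 0.35 e more charge, signs aside, than at the reactant end of the path.

Take 100 steps computed alike whose labelled atoms bear over 0.10 e more charge, signs aside, at the transition state: acetonitrile in the conductor-like model lowers the barrier in 64 of them, leaves it about the same in 21 and raises it in 15; this step is among the 64 with the lower barrier; in SMD acetonitrile lowers this step's barrier.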